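`C/[CH:5]=[CH:1]/[CH2:2][B-:3](F)(F)[N+:8](C1CC1)=[CH2:9]>>C[C@H:5]([CH2:9][N:8](C1CC1)[B:3](F)F)[CH:1]=[CH2:2]`

`C/[CH:5]=[CH:1]/[CH2:2][B-:3](F)(F)[N+:8](C(F)F)=[CH2:9]>>C[C@@H:5]([CH2:9][N:8](C(F)F)[B:3](F)F)[CH:1]=[CH2:2]`

The two reactions drawn here belong to one class: read from left to right, each is a transfer of the allyl group from boron to the imine carbon within the adduct of an allylborane with an imine, over a ring of six, giving an aminoborane.

In both the cyclopropyl member and the difluoromethyl member, the reacting framework is the same. B3 carries two fluorine atoms and a formal negative charge, and it is bonded to C2 of the allyl chain and to N8. N8 carries a formal positive charge and is double-bonded to the methylene carbon C9. The chain runs from C2 to C1, C1 is double-bonded to C5, and C5 bears a methyl group. The reacting atoms C5, C1, C2, B3, N8 and C9 make up the ring of six. In the same step, C5-C9 forms and C2-B3 breaks, C1-C2 rises to a double bond, and C5-C1 and N8-C9 each drop to a single bond. The one group that is changed stands on N8: a cyclopropyl ring in the cyclopropyl member, a difluoromethyl group in the difluoromethyl member. N8 is bonded directly to C9, the carbon of the new bond, and to B3, the boron of the broken bond; neither of these two bonds ends on N8 itself. Each product is a neutral aminoborane, in which N8 is singly bonded to C9, B3 and the varied group, B3 keeps both fluorine atoms, and C5 carries the methyl group, C9 and a vinyl group made of C1 and C2.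

Either member's barrier starts from the reactant at its lowest located minimum; the kind of energy and the medium stay the same throughout: electronic energy, in the gas phase; the energies at both levels rest on the geometries optimised at B3LYP-D3(BJ)/def2-SVP; a gap is called only where it is larger than 1.0 kcal/mol. The members are compared by their boat transition states, and the chair ones are left out. The cyclopropyl member comes to a barrier of 11.8 kcal/mol at B3LYP-D3(BJ)/def2-SVP, the difluoromethyl member to one of 4.6 kcal/mol, a gap of 7.2 kcal/mol with the difluoromethyl member as the lower. At ωB97M-V/def2-TZVP the barrier is 15.4 kcal/mol for the cyclopropyl member and 8.2 kcal/mol for the difluoromethyl member: the two lie 7.2 kcal/mol apart, and the difluoromethyl member has the lower barrier. Between B3LYP-D3(BJ)/def2-SVP and ωB97M-V/def2-TZVP the two barriers move by +3.6 kcal/mol (the cyclopropyl member) and +3.6 kcal/mol (the difluoromethyl member): taken as the difluoromethyl member's barrier less the cyclopropyl member's, the gap is -7.2 kcal/mol before the change and after, the same to the tenth. Among 213 counted pairs that 158 reactions of the class form, the sizes of the moves have these medians: 3.8 kcal/mol for a barrier, 0.5 kcal/mol for a gap; for eight of ten gaps the move is 0.9 kcal/mol or less; taken over the 136 pairs whose gap is called at B3LYP-D3(BJ)/def2-SVP: the same order at ωB97M-V/def2-TZVP in 130, the other order in none, too close to call in 6; the class's count takes in this pair too. Turning to a further pair of the class, the estimate of the gap at ωB97M-V/def2-TZVP is the gap at B3LYP-D3(BJ)/def2-SVP, to within 0.9 kcal/mol in eight cases of ten; the barriers themselves move at least twice as far: 3.8 kcal/mol in the median against 0.5 kcal/mol; how true either level is lies outside these numbers. The gap of this pair moves by 0.0 kcal/mol, which lies within the 0.9 kcal/mol that covers eight cases of ten; the pair's order holds: the difluoromethyl member has the lower barrier at B3LYP-D3(BJ)/def2-SVP and at ωB97M-V/def2-TZVP.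

How often such an estimate holds was counted on some computed cases of the class; for further cases it may hold less often.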